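Student: When the hydroperoxy group moves over in `C[C:4]1=[C:9](N)[CH:3]([O:8]O)C1`, what does the molecule go through on the way to `CC12CC1C2(N)OO`, and how high is the top?

Tutor: Let us begin with what the drawing shows. The reactant is a ring of four carbon atoms. C4 carries a methyl group and is drawn with a double bond to C9. C9 carries the amino group. C3 is the neighbour of C9 in the ring and holds the hydroperoxy group through O8. The fourth ring member is a methylene group that links C3 and C4. With labels the step is `C[C:4]1=[C:9](N)[CH:3]([O:8]O)C1>>C[C:4]12C[CH:3]1[C:9]2(N)[O:8]O`. C3-O8 breaks. C9-O8 forms, so the hydroperoxy group ends up on the carbon that bears the amino group. C3-C4 forms across the ring, and the product is drawn as two three-membered rings that share this new bond. C9-C4 drops to a single bond.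

Now to what somebody would say who has only these drawings. The forecaster reasoned that the shift should start with a loosening of C3-O8, since it thought this bond weak and the hydroperoxy group a fair leaving group. The forecaster pictured the electron shortage at C3 spreading over C4 and C9, though allyl resonance in fact shares it only with C4, and it reasoned, mistakenly, that the amino group would push electron density toward C9 and so prepare it for O8, whereas an amino group on a double bond enriches the far carbon, here C4. The forecaster concluded that C3-O8 would stretch before C3-C4 closes, and that the path would run in two stages through one transition state. The forecaster argued that the bicyclic product and the lost link between amino group and double bond should make the step costly, and it reasoned that the transition state would therefore lie late. For the same reasons it expected a high barrier.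

Next we walk along the computed path, and two conventions come beforehand. For the energies, what follows is electronic energy at B3LYP-D3(BJ)/def2-SVP in the gas phase wherever nothing else is named, with each barrier counted from the minimum at the reactant end of the path. For the bonds, bond orders are Wiberg bond orders in the IAO basis and charges are IAO charges.

Look at the three changing bonds at the start of the stretch, above all at the distance from O8 to each of its two carbon partners: 1% into the stretch of the path in which the bonds change, the electronic energy at B3LYP-D3(BJ)/def2-SVP in the gas phase stands at 20.4 kcal/mol above the minimum at the reactant end of the path; C3-C4 is 2.08 Å long (bond order 0.04), C9-O8 is 2.45 Å long (0.01), C3-O8 is 1.67 Å long (0.80).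

Where is the top? In the calculation, the transition state comes at 50% of the stretch of the path in which the bonds change. The climb to it comes out as a 70.4 kcal/mol barrier in electronic energy above the minimum at the reactant end of the path at B3LYP-D3(BJ)/def2-SVP in the gas phase. A second functional on the same geometry yields a 70.8 kcal/mol barrier in electronic energy above the minimum at the reactant end of the path at ωB97M-V/def2-TZVP//B3LYP-D3(BJ)/def2-SVP in the gas phase.

Beyond the top, look again at O8 and ask which carbon it now belongs to, and at the bond across the ring: 74% into the stretch of the path in which the bonds change, the electronic energy at B3LYP-D3(BJ)/def2-SVP in the gas phase stands at 53.3 kcal/mol above the minimum at the reactant end of the path; C3-C4 is 1.59 Å long (bond order 0.75), C9-O8 is 1.99 Å long (0.49), C3-O8 is 2.59 Å long (0.06).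

Do the bonds change one after the other? For the oxygen's two bonds, along the path C9-O8 lags behind C3-O8. For the two new bonds, along the path C9-O8 lags behind C3-C4.

That leaves the comparison with what was said from the drawings alone. On the height, the blind forecast of 42.0 kcal/mol for the barrier in electronic energy above the minimum at the reactant end of the path at B3LYP-D3(BJ)/def2-SVP in the gas phase was 28.4 kcal/mol too low. The blind forecast that the transition state would be late does not hold: judged by how far the bond changes have come, the transition state is central. As to the number of stages, the forecast that the path would run in two stages does not hold: along the path the bonds change in one stage. And for the sequence of the two bonds at C3: the forecast that C3-O8 would change before C3-C4 along the path has the numbers leaning in its favour: they put C3-O8 ahead, though not by enough on every measure for a firm call.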